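Which bonds change in the step `C[C:6](C)=[C:8]=O.C[C:9]#[CH:7]>>C[C:6]1(C)[C:8](=O)[CH:7]=[C:9]1C`, what does each reacting atom bear in the product, and what barrier does the calculation give for it?

In the ketene `C[C:6](C)=[C:8]=O`, C6 carries two methyl groups and a double bond to C8, and C8 carries a double bond to oxygen as well; C8 has no other substituent. In the alkyne `C[C:9]#[CH:7]`, C9 carries one methyl group and C7 carries one hydrogen, and these two carbons share a triple bond. The two ends of the alkyne therefore differ, and so do the two carbons of the ketene: one has the two methyl groups, the other has the oxygen.

As drawn, from left to right, this step is a [2+2] cycloaddition of a ketene with an alkyne to a cyclobutenone.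

Four carbons take part: C6 and C8 from the ketene, C7 and C9 from the alkyne. Two bonds form, each joining one molecule to the other. C6-C9 forms between the carbon with two methyl groups and the carbon with one methyl group. C8-C7 forms between the carbon with the oxygen and the carbon with the hydrogen. C6-C8 drops to a single bond. C7-C9 drops to a double bond. The carbon-oxygen double bond stands on both sides of the arrow.

What is new in the product `C[C:6]1(C)[C:8](=O)[CH:7]=[C:9]1C` is a ring of four carbons. In that ring C6 is a saturated carbon with its two methyl groups, C8 is a ketone carbon, and C7 and C9 are the two ends of the ring's double bond, with the hydrogen and the methyl group.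

The geometries come from B3LYP-D3(BJ)/def2-SVP; the barriers, electronic energies in the gas phase, count from the separated molecules. The barrier of this step: 25.6 kcal/mol at B3LYP/def2-SVP; 19.8 kcal/mol at B3LYP-D3(BJ)/def2-SVP; the move, -5.8 kcal/mol. The 51 steps of its class computed alike show -6.5 kcal/mol in the median for that change, eight of ten between -8.1 kcal/mol and -4.7 kcal/mol: this step lies inside that span. A next step of this class computed alike: its barrier at B3LYP/def2-SVP plus the class's median, give or take 1.8 kcal/mol, is what to expect at B3LYP-D3(BJ)/def2-SVP: it held in eight of ten or more of these steps. On this step itself 25.6 kcal/mol with the median added gives 19.1 kcal/mol, 0.7 kcal/mol from the 19.8 kcal/mol at B3LYP-D3(BJ)/def2-SVP: within that allowance; taken as it is, the barrier at B3LYP/def2-SVP misses that at B3LYP-D3(BJ)/def2-SVP by 5.8 kcal/mol; this step is one of the 51 steps counted.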